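`N#C[C:7]1(C#N)[CH2:6][N:9]1c1ccc(C(F)F)cc1`

Student: What happens to this ring with the two cyano groups when it opens, and how high is the climb?

Tutor: Let us take it slowly, and begin with the drawing, atom by atom. The molecule on the left holds a three-membered ring made of one nitrogen and two carbons. C7 carries both cyano groups and has no hydrogen. C6 is a plain methylene carbon, with two hydrogens and no other group. N9 is the ring nitrogen, and it carries a benzene ring, which in turn bears a difluoromethyl group at the position opposite the nitrogen. Here is the step: `N#C[C:7]1(C#N)[CH2:6][N:9]1c1ccc(C(F)F)cc1>>N#C[C-:7](C#N)[N+:9](c1ccc(C(F)F)cc1)=[CH2:6]`. The step drawn here, read from left to right, is a ring opening of an aziridine to an azomethine ylide.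

Now compare the two sides, label by label. C7-C6 breaks. N9-C6 rises to a double bond. On the right, C7 still holds its two cyano groups and has a formal negative charge, while N9 still holds the benzene ring and has a formal positive charge. C6 remains a methylene end, bonded to N9 and its two hydrogens. Every atom on the left is found again on the right, and the two formal charges cancel, so the molecule is neutral as a whole. That is what the drawing tells us. What does the path between these two structures look like? The path has a single stage.

Two conventions come next: what follows is electronic energy at B3LYP-D3(BJ)/def2-SVP in the gas phase wherever nothing else is named, with each barrier counted from the minimum at the reactant end of the path, and bond orders are Wiberg bond orders in the IAO basis.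

Keep your eye on C7-C6, the bond that breaks. The calculation shows that at 27% of the stretch of the path in which the bonds change the electronic energy at B3LYP-D3(BJ)/def2-SVP in the gas phase is 16.5 kcal/mol above the minimum at the reactant end of the path, with C7-C6 at 1.76 Å (bond order 0.78). Where along the stretch does C7-C6 reach its midpoint? C7-C6 is half changed at 58% of the stretch of the path in which the bonds change. Where does the transition state lie? The transition state comes at 64% of that stretch, and judged by how far the bond changes have come, the transition state is central. How high does it stand? The calculation places it at a barrier of 24.7 kcal/mol in electronic energy above the minimum at the reactant end of the path at B3LYP-D3(BJ)/def2-SVP in the gas phase. Beside that figure stands a barrier of 32.9 kcal/mol in electronic energy above the minimum at the reactant end of the path at ωB97M-V/def2-TZVP//B3LYP-D3(BJ)/def2-SVP in the gas phase.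

Now look once more at C7-C6. In the calculation, at 99% of the stretch of the path in which the bonds change the electronic energy at B3LYP-D3(BJ)/def2-SVP in the gas phase is 20.4 kcal/mol above the minimum at the reactant end of the path, with C7-C6 at 2.20 Å (bond order 0.27). At 99% of that stretch the path is not yet at its end: the energy there lies 20.7 kcal/mol above the minimum at the product end of the path. The step has a -0.3 kcal/mol reaction energy in electronic energy between the minima at the two ends of the path at B3LYP-D3(BJ)/def2-SVP in the gas phase. On the same geometries the more reliable ωB97M-V/def2-TZVP gives this step a reaction energy of +7.9 kcal/mol. In electronic energy the step is therefore uphill, not downhill.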